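Start with the groups on the reacting atoms, as drawn: `O=[N+]([O-])c1ccc([C:4]#[N+:9][O-:7])cc1.COC(=O)[C:1]#[C:8]C(F)(F)F>>COC(=O)[c:1]1[o:7][n:9][c:4](-c2ccc([N+](=O)[O-])cc2)[c:8]1C(F)(F)F`. The step drawn here, read from left to right, is a 1,3-dipolar cycloaddition of a nitrile oxide to an alkyne.

The nitrile oxide carries a benzene ring on C4, and that ring has a nitro group para to C4. Its reacting atoms form a chain: C4 is triple-bonded to N9, and N9 is bonded to O7. As drawn, N9 bears a formal positive charge and O7 a formal negative charge. C4 has the benzene ring as its one other neighbour.

The alkyne has a substituent at each end and hydrogen at neither. C1 carries a methyl ester group, attached through the carbonyl carbon of the ester. C8 carries a trifluoromethyl group. C1 and C8 are joined by the triple bond.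

Two bonds form, C4-C8 and O7-C1. C4-C8 joins the carbon of the nitrile oxide to the alkyne carbon that bears the trifluoromethyl group. O7-C1 joins the oxygen of the nitrile oxide to the alkyne carbon that bears the ester group. C4-N9 and C8-C1, both drawn triple on the left, are drawn as ring bonds on the right. N9-O7 is drawn as a single bond on both sides. The nitro group, the ester group and the trifluoromethyl group are drawn the same on both sides.

New in the product is a five-membered ring of C1, O7, N9, C4 and C8, with the formal charges gone from N9 and O7: C1 now bears the ester group and O7, C8 bears the trifluoromethyl group and C4, and C4 bears the nitrophenyl ring and N9.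

Gas phase, electronic energies, barriers from the separated molecules; the geometries come from B3LYP-D3(BJ)/def2-SVP. From B3LYP-D3(BJ)/def2-SVP to B3LYP-D3(BJ)/def2-TZVP this step's barrier goes from 6.1 kcal/mol to 9.9 kcal/mol: by +3.8 kcal/mol. Eight of ten of the 111 steps of its class computed alike show a move between +2.2 kcal/mol and +3.8 kcal/mol, with a median of +2.8 kcal/mol: this step lies at the upper edge of that span. What to allow for on a next step of this class computed alike: 1.0 kcal/mol around the barrier at B3LYP-D3(BJ)/def2-SVP with the class's median added, as in eight of ten or more of these steps. For this step the sum is 8.9 kcal/mol and the barrier at B3LYP-D3(BJ)/def2-TZVP 9.9 kcal/mol: 1.0 kcal/mol apart, within the allowance; without the median added the miss is 3.8 kcal/mol; this step is one of the 111 steps counted.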